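`Cl[C:4]1=[CH:2][CH:6]=[CH:8]C1.N#C[C:9]#[CH:7]`

To see which bonds have to be made and broken at C4, C7, C8 and C9, start from the drawing: `Cl[C:4]1=[CH:2][CH:6]=[CH:8]C1.N#C[C:9]#[CH:7]>>N#C[C:9]1=[CH:7][C@:4]2(Cl)C[C@H:8]1[CH:6]=[CH:2]2`. The step drawn here, read from left to right, is a Diels-Alder reaction with an alkyne as the dienophile.

On the left stands `Cl[C:4]1=[CH:2][CH:6]=[CH:8]C1`, a five-membered carbon ring with double bonds C4-C2 and C6-C8, a methylene carbon with no label closing the ring, and a chlorine on C4. Its partner `[CH:7]#[C:9]C#N` is an alkyne with a hydrogen on C7 and a cyano group on C9. On the right stands one molecule, `N#CC1=C[C@@]2(Cl)C=C[C@@H]1C2`, a bicycle made from both.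

Two bonds form, both between carbons. C4-C7 forms, joining the chlorine-bearing end of the diene to the hydrogen-bearing end of the alkyne. C8-C9 forms, joining the diene end that carries a hydrogen to the alkyne carbon that carries the cyano group. No atom leaves, and what is lost on the way across is multiple bonding. C4-C2 drops to a single bond, and C6-C8 drops to a single bond. C2-C6 rises to a double bond. C7-C9 drops to a double bond. The new six-membered ring runs C4, C7, C9, C8, C6, C2. The methylene carbon is now a one-carbon bridge spanning C4 and C8, which makes these two atoms the bridgeheads.

Both reaction energies are taken between the separate, relaxed molecules of the two sides, the reactant side's energy being taken off the product side's; the geometries, the harmonic frequencies and the energies all come from one level, B3LYP-D3(BJ)/def2-SVP in the gas phase; in this class two molecules become one; free energies are for ideal gases at 298.15 K, each species at 1 atm. In electronic energy the reaction energy is -37.5 kcal/mol, in free energy -21.1 kcal/mol: this step's correction comes to +16.4 kcal/mol. Two molecules end as one, so free motion has turned into vibration: the entropy term alone comes to +13.5 kcal/mol; zero-point energy and thermal enthalpy make up the other +2.9 kcal/mol of the correction. Class aside, over 22,021 computed steps in which two molecules become one, none larger than 28 non-hydrogen atoms, the correction has a median of +18.1 kcal/mol, and four in five lie between +16.1 kcal/mol and +19.7 kcal/mol; where no class is known, add 18.1 kcal/mol to the electronic reaction energy and keep a margin of 2.0 kcal/mol. The margin is too narrow for some kinds of joining, though, whose correction is only about 15 kcal/mol. In this class by itself 121 steps are counted: a median correction of +16.6 kcal/mol, with four in five from +15.6 kcal/mol to +19.0 kcal/mol; the step told here stands inside that range. With the class known, add 16.6 kcal/mol to a further step's electronic reaction energy to get the one in free energy, with a margin of 2.4 kcal/mol (how far that range reaches from its median); the margins told here describe the correction's spread, not the reaction energy's accuracy. Here the rule by the count of molecules yields -19.4 kcal/mol and the calculation -21.1 kcal/mol: a gap of 1.7 kcal/mol, inside that rule's margin of 2.0 kcal/mol. Worked with the class's median, -37.5 kcal/mol plus 16.6 kcal/mol comes to -20.9 kcal/mol, 0.2 kcal/mol from the computed -21.1 kcal/mol, inside the class's margin of 2.4 kcal/mol; of the two the class's rule lands nearer.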